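Take the step `C[CH:4]=[N+:9]=[N-:3].CC[C:6]#[C:2]C(=O)OC>>CC[C:6]1=[C:2](C(=O)OC)[C@@H:4](C)[N:9]=[N:3]1`. The structures place a methyl group and a hydrogen on C4, the carbon end of the diazo unit, with N9 next to it and N3 at the far end. On the alkyne, C2 carries the methyl ester group and C6 carries an ethyl group. C4-C2 and N3-C6 are the two bonds that form, and they close a ring of five atoms in the product. In that ring, C2 and C6 remain joined by a double bond, and N9 and N3 by another.

The step drawn here, read from left to right, is a 1,3-dipolar cycloaddition of a diazo compound to an alkyne.

From these groups the forecaster reasoned that C4 would be the nucleophilic end of the dipole. It reasoned, mistakenly, that the ester group would make C2 the electrophilic end of the alkyne, when in fact the ester makes the far carbon, C6, the electrophilic end. The forecaster expected the methyl group on C4 to make the dipole a better nucleophile and to lower the barrier. It thought that the ethyl group on C6 would offset this slightly. The forecaster judged diazo compounds to be reactive dipoles, and it reasoned that a single ester group would be enough for the alkyne to react readily. On the reaction energy, the forecaster reasoned that the dipole would start high in energy, so the step should release energy. It thought that the saturated carbon C4 would hold back part of that gain.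

What follows is electronic energy at ωB97M-V/def2-TZVP on geometries from B3LYP-D3(BJ)/def2-SVP in the gas phase wherever nothing else is named, with each barrier counted from the separated molecules. For this step the calculation gives a barrier in electronic energy above the separated molecules at ωB97M-V/def2-TZVP//B3LYP-D3(BJ)/def2-SVP in the gas phase that comes to 9.6 kcal/mol. The blind forecast of 14.0 kcal/mol for the barrier in electronic energy above the separated molecules at ωB97M-V/def2-TZVP//B3LYP-D3(BJ)/def2-SVP in the gas phase was 4.4 kcal/mol too high.

The next stage is a barrier in electronic energy with zero-point energy above the separated molecules at ωB97M-V/def2-TZVP//B3LYP-D3(BJ)/def2-SVP in the gas phase that comes to 10.7 kcal/mol. Beside it stands a barrier in enthalpy above the separated molecules at ωB97M-V/def2-TZVP//B3LYP-D3(BJ)/def2-SVP in the gas phase that comes to 10.1 kcal/mol. The saddle point then shows a barrier in free energy (harmonic, 1 atm) above the separated molecules at ωB97M-V/def2-TZVP//B3LYP-D3(BJ)/def2-SVP in the gas phase that comes to 24.5 kcal/mol.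

The treatment of low modes after Grimme gives each vibration an entropy between that of a harmonic oscillator and that of a free rotor, the softer the vibration the closer to the rotor, while zero-point energy and enthalpy stay harmonic. That treatment yields a barrier in free energy (low modes after Grimme, 1 atm) above the separated molecules at ωB97M-V/def2-TZVP//B3LYP-D3(BJ)/def2-SVP in the gas phase that comes to 24.4 kcal/mol. The standard state enters next, with a barrier in free energy (harmonic, 1 M) above the separated molecules at ωB97M-V/def2-TZVP//B3LYP-D3(BJ)/def2-SVP in the gas phase that comes to 22.6 kcal/mol. Its counterpart is a barrier in free energy (low modes after Grimme, 1 M) above the separated molecules at ωB97M-V/def2-TZVP//B3LYP-D3(BJ)/def2-SVP in the gas phase that comes to 22.5 kcal/mol.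

The geometries now stay fixed while the level changes. The barrier in electronic energy above the separated molecules in the gas phase, always with the saddle point and the minima on both sides as optimised at B3LYP-D3(BJ)/def2-SVP, comes to 6.1 kcal/mol at B3LYP-D3(BJ)/def2-SVP, 8.9 kcal/mol at M06-2X/6-311+G(d,p), 11.0 kcal/mol at M06-2X/def2-TZVP, 10.6 kcal/mol at ωB97X-D/6-311+G(d,p) and 9.6 kcal/mol at ωB97M-V/def2-TZVP. Set against B3LYP-D3(BJ)/def2-SVP, M06-2X/6-311+G(d,p)//B3LYP-D3(BJ)/def2-SVP raises the barrier, counted from the separated molecules, by 2.8 kcal/mol, both in electronic energy in the gas phase. In the same comparison, set against B3LYP-D3(BJ)/def2-SVP, M06-2X/def2-TZVP//B3LYP-D3(BJ)/def2-SVP raises the barrier, counted from the separated molecules, by 4.8 kcal/mol, both in electronic energy in the gas phase. Finally, set against B3LYP-D3(BJ)/def2-SVP, ωB97X-D/6-311+G(d,p)//B3LYP-D3(BJ)/def2-SVP raises the barrier, counted from the separated molecules, by 4.4 kcal/mol, both in electronic energy in the gas phase.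

The step closes with a -59.2 kcal/mol reaction energy in electronic energy between the minima at the two ends of the path at ωB97M-V/def2-TZVP//B3LYP-D3(BJ)/def2-SVP in the gas phase. The optimisation level returns a -54.4 kcal/mol reaction energy in electronic energy between the minima at the two ends of the path at B3LYP-D3(BJ)/def2-SVP in the gas phase. The full reaction shows a -64.0 kcal/mol reaction energy in electronic energy between the separate, relaxed molecules of the two sides at ωB97M-V/def2-TZVP//B3LYP-D3(BJ)/def2-SVP in the gas phase. The blind forecast of -40.0 kcal/mol for the reaction energy in electronic energy between the separate, relaxed molecules of the two sides at ωB97M-V/def2-TZVP//B3LYP-D3(BJ)/def2-SVP in the gas phase was 24.0 kcal/mol too high.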